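`O=[C:7]=[CH:4]Cl.FC(F)(F)[CH:3]=[O:6]`

Two bonds have to be made: C4-C3 forms and C7-O6 forms. In the same step C4-C7 drops to a single bond and C3-O6 drops to a single bond. On the page, the ketene `O=C=CCl` meets the aldehyde `O=CC(F)(F)F`, and the product `O=C1O[C@@H](C(F)(F)F)[C@H]1Cl` is a lactone with a four-membered ring, with the chlorine on one ring carbon and the trifluoromethyl group on the next.

Anyone handed one barrier for this step has to ask what stands behind it. How high is the saddle point? Where does the count begin? What happens to the number when the method for the energy changes, and what does a solvent do to it?

Everything starts from a convention: barriers are counted from the separated molecules; unless something else is named they are given in electronic energy, in the gas phase, at ωB97M-V/def2-TZVP//B3LYP-D3(BJ)/def2-SVP. On that convention the step has a barrier of 16.2 kcal/mol in electronic energy above the separated molecules at ωB97M-V/def2-TZVP//B3LYP-D3(BJ)/def2-SVP in the gas phase.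

That count begins with the two molecules apart. Where else can the count begin, once the two have met? For the method that produced the geometries, counted from the complex of the two partners the barrier in electronic energy at B3LYP-D3(BJ)/def2-SVP in the gas phase is 4.4 kcal/mol higher than counted from the separated molecules. Keep basis-set superposition in mind: with a double-zeta basis, partners that sit close use each other's basis functions, so the complex and the saddle point both come out a few kcal/mol too low relative to the separated molecules. Now back to the method named in the convention. With the complex as the start, the step shows a barrier of 18.8 kcal/mol in electronic energy above the complex of the two partners at ωB97M-V/def2-TZVP//B3LYP-D3(BJ)/def2-SVP in the gas phase.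

Next, leave every atom where it is and change only the method used for the energy. Keeping the structures of the saddle point and of the minima on both sides as B3LYP-D3(BJ)/def2-SVP gave them, the barrier in electronic energy above the separated molecules in the gas phase is 12.4 kcal/mol at B3LYP-D3(BJ)/def2-SVP, 15.4 kcal/mol at B3LYP-D3(BJ)/def2-TZVP, 16.8 kcal/mol at M06-2X/6-311+G(d,p), 17.5 kcal/mol at M06-2X/def2-TZVP and 16.2 kcal/mol at ωB97M-V/def2-TZVP. Those changes can also be read one at a time, each against the method of the geometry. Staying with the same functional, in electronic energy in the gas phase, the change from B3LYP-D3(BJ)/def2-SVP to B3LYP-D3(BJ)/def2-TZVP//B3LYP-D3(BJ)/def2-SVP raises the barrier, counted from the separated molecules, by 3.0 kcal/mol. Changing the functional as well, in electronic energy in the gas phase, the change from B3LYP-D3(BJ)/def2-SVP to M06-2X/6-311+G(d,p)//B3LYP-D3(BJ)/def2-SVP raises the barrier, counted from the separated molecules, by 4.4 kcal/mol. With that functional and another basis, in electronic energy in the gas phase, the change from B3LYP-D3(BJ)/def2-SVP to M06-2X/def2-TZVP//B3LYP-D3(BJ)/def2-SVP raises the barrier, counted from the separated molecules, by 5.1 kcal/mol.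

Last comes the surrounding medium, with two solvents and two models of each. For the first solvent, going from the gas phase to a conductor-like polarizable continuum model of acetonitrile at B3LYP-D3(BJ)/def2-SVP, in electronic energy, moves the barrier, counted from the separated molecules, by 0.7 kcal/mol, which counts as about the same, and going from the gas phase to the SMD (solvation model based on density) continuum model of acetonitrile at B3LYP-D3(BJ)/def2-SVP, in electronic energy, moves the barrier, counted from the separated molecules, by 0.0 kcal/mol, which counts as about the same. For the second solvent, going from the gas phase to a conductor-like polarizable continuum model of toluene at B3LYP-D3(BJ)/def2-SVP, in electronic energy, moves the barrier, counted from the separated molecules, by 0.4 kcal/mol, which counts as about the same, and going from the gas phase to the SMD (solvation model based on density) continuum model of toluene at B3LYP-D3(BJ)/def2-SVP, in electronic energy, moves the barrier, counted from the separated molecules, by 0.1 kcal/mol, which counts as about the same.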